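`COC(=O)[N:2]=[N+:4]=[N-:9].COC[CH:8]=[CH2:3]`

The ring of five atoms in which the bonds change runs through N2, N4, N9, C3 and C8 in `COC(=O)[N:2]=[N+:4]=[N-:9].COC[CH:8]=[CH2:3]>>COC[C@@H:8]1[N:2](C(=O)OC)[N:4]=[N:9][CH2:3]1`. The step drawn here, read from left to right, is a 1,3-dipolar cycloaddition of an azide to an alkene. This discussion keeps to that single step. Three atoms of the ring come from the azide and two from the alkene. In the azide, N2 carries the ester group through its carbonyl carbon, N4 is the central nitrogen with a formal positive charge, and N9 is the terminal nitrogen with a formal negative charge. In the alkene, C8 carries the methoxymethyl group and C3 is the methylene end. Each of these groups stands on an atom of the ring and lies outside it.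

Two bonds form, N2-C8 and N9-C3. C8-C3 drops to a single bond, and N2-N4 drops to a single bond. Every atom of both reactants appears in the drawn product. That product holds a five-membered ring. In it, N2 is bonded to N4, to C8 and to the carbonyl carbon of the ester group, and a double bond joins N4 and N9. C3 is bonded to N9 and to C8, and C8 is a stereocentre that carries the methoxymethyl group.

The remaining questions concern energies and bond orders along the computed path. The level is B3LYP-D3(BJ)/def2-SVP in the gas phase and the energies are given in electronic energy, unless something else is named; a barrier is counted from the complex of the two partners. Bond orders are Wiberg bond orders in the IAO basis.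

What distances do N2-C8 and N9-C3 have near the start of the stretch in which the bonds change? In the calculation, at 3% of the stretch of the path in which the bonds change the electronic energy at B3LYP-D3(BJ)/def2-SVP in the gas phase is 11.1 kcal/mol above the complex of the two partners, with N2-C8 at 2.55 Å (bond order 0.05), N9-C3 at 2.59 Å (0.06).

Where does the transition state lie? On the computed path, the transition state is reached at 43% of the stretch of the path in which the bonds change. Judged by how far the bond changes have come at the transition state, 35% on average (under 40% early, over 60% late), the transition state is early; the per cent of the stretch says where it lies on the way, which is another measure. The path runs in one stage.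

How high is the barrier on this path? The computed path has a 19.8 kcal/mol barrier at B3LYP-D3(BJ)/def2-SVP in the gas phase, in electronic energy, above the complex of the two partners. Beside it stands a 23.9 kcal/mol barrier at ωB97M-V/def2-TZVP//B3LYP-D3(BJ)/def2-SVP in the gas phase, in electronic energy, above the complex of the two partners.

What do N2-C8 and N9-C3 look like at the middle of the stretch? In the computed structure, at 50% of the stretch of the path in which the bonds change the electronic energy at B3LYP-D3(BJ)/def2-SVP in the gas phase is 19.3 kcal/mol above the complex of the two partners, with N2-C8 at 2.14 Å (bond order 0.36), N9-C3 at 2.03 Å (0.47). The point at 50% of that stretch is not the path's end: its energy stands 42.7 kcal/mol above the minimum at the product end of the path. The calculation gives a -23.4 kcal/mol reaction energy at B3LYP-D3(BJ)/def2-SVP in the gas phase, in electronic energy, between the minima at the two ends of the path.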